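`CN(C)C(=O)[CH:8]=[N+:6]=[N-:1].FC(F)C[C:4]#[CH:7]`

The diazo carbon C8 carries one hydrogen and a dimethylamide group, and it is joined to N6, with the terminal nitrogen N1 beyond it. The diazo unit has a formal plus charge on N6 and a formal minus charge on N1. In the other molecule, the triple bond runs between C7, which carries a hydrogen, and C4, which carries a methylene group; the next carbon along that chain holds two fluorines. Here is the reaction as drawn: `CN(C)C(=O)[CH:8]=[N+:6]=[N-:1].FC(F)C[C:4]#[CH:7]>>CN(C)C(=O)[C@@H:8]1[N:6]=[N:1][CH:7]=[C:4]1CC(F)F`. The step drawn here, read from left to right, is a 1,3-dipolar cycloaddition of a diazo compound to an alkyne.

C8 and N1 are the two ends of the diazo unit, and C4 and C7 are the two ends of the triple bond. In the drawing, C8 meets C4 and N1 meets C7, so C8-C4 forms and N1-C7 forms. C8-N6 drops to a single bond, and C4-C7 is drawn as a double bond in the product. The product holds a five-membered ring and carries no formal charges. C8 keeps its hydrogen and its dimethylamide group, and C7 keeps its hydrogen.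

The drawing leaves some things open: how high the path climbs, and how much energy the whole step releases. Here the level is B3LYP-D3(BJ)/def2-SVP in the gas phase, energies are told in electronic energy and a barrier is measured from the complex of the two partners, save where something else is named. Bond orders are Wiberg bond orders in the IAO basis.

Where does the transition state lie? The transition state comes at 33% of the stretch of the path in which the bonds change. Look at C8 and C4, and at N1 and C7, the atoms of the two new bonds: at 33% of the stretch of the path in which the bonds change, the electronic energy at B3LYP-D3(BJ)/def2-SVP in the gas phase is 21.8 kcal/mol above the complex of the two partners, with C8-C4 at 2.27 Å (bond order 0.30), N1-C7 at 2.20 Å (0.31).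

How high is that transition state? The calculation finds a barrier of 21.8 kcal/mol above the complex of the two partners, in electronic energy at B3LYP-D3(BJ)/def2-SVP in the gas phase. Right beside it stands a barrier of 24.6 kcal/mol above the complex of the two partners, in electronic energy at ωB97M-V/def2-TZVP//B3LYP-D3(BJ)/def2-SVP in the gas phase.

How far have the forming bonds come at that point, judged by bond order? At the transition state the two forming bonds stand, on average, at 28% of their change in bond order; under 40% counts as early and over 60% as late, so it is early; the per cent of the stretch measures something else, the place on the way. At the transition state the reacting atoms form a ring of five atoms. Its shape is s-trans: the carbonyl group on C8 has its oxygen on the side of its bond to C8 away from the double bond C8-N6.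

Along the path the bonds change in one stage. Look then at C8-C4 and N1-C7 once more, past the transition state: at 77% of the stretch of the path in which the bonds change, the electronic energy at B3LYP-D3(BJ)/def2-SVP in the gas phase is 9.6 kcal/mol below the complex of the two partners, with C8-C4 at 1.77 Å (bond order 0.84), N1-C7 at 1.78 Å (0.84).

From the point at 77% of that stretch the energy has 35.4 kcal/mol yet to fall to the minimum at the product end of the path. The whole step has a reaction energy of -45.0 kcal/mol between the minima at the two ends of the path, in electronic energy at B3LYP-D3(BJ)/def2-SVP in the gas phase.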